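`CC(C)[C:7]#[N+:2][O-:3].C[C:9]#[CH:8]>>CC(C)[c:7]1[n:2][o:3][cH:8][c:9]1C`

`CC(C)[C:7]#[N+:2][O-:3].FC(F)(F)[C:9]#[CH:8]>>CC(C)[c:7]1[n:2][o:3][cH:8][c:9]1C(F)(F)F`

Each of the two reactions drawn here, read from left to right, is a 1,3-dipolar cycloaddition of a nitrile oxide to an alkyne.

The nitrile oxide is the same in both reactions: an isopropyl group on C7, C7 triple-bonded to N2, and N2 carrying O3, with a formal plus charge on N2 and a formal minus charge on O3. The alkyne end is also the same: C8 is a terminal carbon with one hydrogen, triple-bonded to C9. C7 of the nitrile oxide joins C9 of the alkyne, and O3 joins C8, so two new bonds form and the two molecules close into one ring. No atom leaves, and no bond is drawn as broken: C7-N2, N2-O3 and C9-C8 all remain in the ring. The one change sits on C9. In the methyl member the alkyne is propyne, and C9 carries a methyl group; in the trifluoromethyl member C9 carries a trifluoromethyl group. In both, the group stands directly on an atom that gains a bond, C7-C9. The products are isoxazoles, five-membered rings of C7, N2, O3, C8 and C9, with the isopropyl group on C7 and a hydrogen on C8.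

A barrier means, for both members, the height above the separated molecules; no lower barrier is named where the two lie within 1.0 kcal/mol; each structure is the one optimised at B3LYP-D3(BJ)/def2-SVP, whatever the level of its energy; every barrier below is an electronic energy in the gas phase. The methyl member's barrier stands at 12.7 kcal/mol and the trifluoromethyl member's at 4.7 kcal/mol at B3LYP-D3(BJ)/def2-SVP; between the two lies a gap of 8.0 kcal/mol, the trifluoromethyl member being the lower. At B3LYP-D3(BJ)/def2-TZVP, the methyl member has a barrier of 15.3 kcal/mol and the trifluoromethyl member one of 8.7 kcal/mol: the trifluoromethyl member has the lower barrier, by 6.6 kcal/mol. The methyl member's barrier moves by +2.6 kcal/mol from B3LYP-D3(BJ)/def2-SVP to B3LYP-D3(BJ)/def2-TZVP, the trifluoromethyl member's by +4.0 kcal/mol: the gap (the trifluoromethyl member's barrier less the methyl member's) goes from -8.0 kcal/mol to -6.6 kcal/mol and so moves by 1.4 kcal/mol. For the 182 pairs counted in this class, which 139 reactions make up, the median size of a barrier's move is 2.6 kcal/mol, that of a gap's move 0.3 kcal/mol; 0.8 kcal/mol or less is the move of eight gaps in ten; of the 99 pairs whose gap is called at B3LYP-D3(BJ)/def2-SVP, the order at B3LYP-D3(BJ)/def2-TZVP is the same in 88, the reverse in none and too close to call in 11; this pair is one of those counted. Where a further pair of the class comes in, carry the gap over from B3LYP-D3(BJ)/def2-SVP to B3LYP-D3(BJ)/def2-TZVP unchanged and allow 0.8 kcal/mol, which covers eight cases of ten; a barrier by itself moves by 2.6 kcal/mol in the median, at least twice as far as a gap (0.3 kcal/mol); the 0.8 kcal/mol comes from the spread of the gaps' moves and says nothing of the error of either level. This pair's own move of the gap, 1.4 kcal/mol, lies beyond the 0.8 kcal/mol that covers eight cases of ten; the pair's order holds: the trifluoromethyl member has the lower barrier at B3LYP-D3(BJ)/def2-SVP and at B3LYP-D3(BJ)/def2-TZVP.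

How often such an estimate holds was counted on some computed cases of the class; for further cases it may hold less often.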